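Question: how does the acyl shift in `[H]/N=[C:5]([C:4](C)=O)/[C:2](N)=[N:1]/[H]>>C[C:4](=O)[NH:1][C:2](N)=[C:5]=N` proceed, and how high is its barrier when the level of theory is changed?

Answer. In the reactant `[H]/N=[C:5]([C:4](C)=O)/[C:2](N)=[N:1]/[H]` the carbon C5 carries an imine nitrogen with its hydrogen, the acetyl carbon C4, and the neighbouring carbon C2. C4 itself bears a methyl group and the carbonyl oxygen. C2 bears an amino group and is doubly bonded to N1, which holds one hydrogen. In the product `C[C:4](=O)[NH:1][C:2](N)=[C:5]=N` the acetyl group stands on N1, which is now an amide nitrogen, and C5 is left with two double bonds, one to C2 and one to its own nitrogen.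

Reading one drawing against the other gives the bond changes. C4-N1 forms and C5-C4 breaks, so the acetyl group migrates from carbon to nitrogen across C2. Within the skeleton, C5-C2 rises to a double bond and C2-N1 drops to a single bond. The four atoms N1, C2, C5 and C4 are the reacting atoms, and at the saddle point they form a ring of four atoms.

Two questions remain open. How high is the climb to this saddle point, and where does the product lie relative to the reactant? How does the barrier move when other functionals and another basis set are applied to the same structures?

A convention comes before any number: energies are given in electronic energy at B3LYP-D3(BJ)/def2-SVP in the gas phase, unless something else is named, and a barrier is counted from the minimum at the reactant end of the path. For the climb the calculation gives a barrier of 47.9 kcal/mol in electronic energy above the minimum at the reactant end of the path at B3LYP-D3(BJ)/def2-SVP in the gas phase. For the balance of the step it gives a reaction energy of 16.9 kcal/mol in electronic energy between the minima at the two ends of the path at B3LYP-D3(BJ)/def2-SVP in the gas phase.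

What do the single points on these structures give, taken in the order of their names? For the climb the calculation gives a barrier of 47.5 kcal/mol in electronic energy above the minimum at the reactant end of the path at B3LYP/def2-SVP//B3LYP-D3(BJ)/def2-SVP in the gas phase, and going from B3LYP-D3(BJ)/def2-SVP to B3LYP/def2-SVP//B3LYP-D3(BJ)/def2-SVP, in electronic energy in the gas phase, moves the barrier, counted from the minimum at the reactant end of the path, by 0.4 kcal/mol, which counts as about the same. The accompanying balance is a reaction energy of 16.3 kcal/mol in electronic energy between the minima at the two ends of the path at B3LYP/def2-SVP//B3LYP-D3(BJ)/def2-SVP in the gas phase.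

Next in the order of names, the calculation gives a barrier of 49.2 kcal/mol in electronic energy above the minimum at the reactant end of the path at M06-2X/def2-TZVP//B3LYP-D3(BJ)/def2-SVP in the gas phase, and going from B3LYP-D3(BJ)/def2-SVP to M06-2X/def2-TZVP//B3LYP-D3(BJ)/def2-SVP, in electronic energy in the gas phase, raises the barrier, counted from the minimum at the reactant end of the path, by 1.3 kcal/mol. Beside it stands a reaction energy of 15.5 kcal/mol in electronic energy between the minima at the two ends of the path at M06-2X/def2-TZVP//B3LYP-D3(BJ)/def2-SVP in the gas phase.

One single point remains. Its balance for the step is a reaction energy of 17.6 kcal/mol in electronic energy between the minima at the two ends of the path at ωB97M-V/def2-TZVP//B3LYP-D3(BJ)/def2-SVP in the gas phase. For the climb the calculation gives a barrier of 48.8 kcal/mol in electronic energy above the minimum at the reactant end of the path at ωB97M-V/def2-TZVP//B3LYP-D3(BJ)/def2-SVP in the gas phase, and going from B3LYP-D3(BJ)/def2-SVP to ωB97M-V/def2-TZVP//B3LYP-D3(BJ)/def2-SVP, in electronic energy in the gas phase, moves the barrier, counted from the minimum at the reactant end of the path, by 0.9 kcal/mol, which counts as about the same.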